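Every bond stays in place across this step, and the end form is drawn exactly like the start form: the same atoms, the same connections, the same rings. Only the orientation of the rings about a single bond changes. Compound P, `c1(c(Oc2c(cccn2)Nc2[n:8][c:5]([C:1]([F:11])(F)F)[c:9]([s:4]2)-[c:3]2[c:2]([F:6])ccc[cH:10]2)cccc1)C(C)(C)C`, pivots on C9-C3, which ties a thiazole ring to a fluorinated benzene ring. Compound Q, `c12cc(F)c(F)cc1[n:18]([c:20](-[c:14]1[cH:16]ncn[c:21]1[C:15](F)(F)[F:19])[n:17]2)C1[CH2:13]C1`, pivots on C14-C20, which ties a benzimidazole to a pyrimidine ring. The step, each time, is the passage of two joined aromatic rings through one plane. Both axes start from an azole carbon and end on a carbon of a benzene or pyrimidine ring, and both molecules hold a trifluoromethyl group beside the axis. Both energies and geometries stem from a neural network potential named OrbMol v2. At the moving part the difference is where things sit: compound P has its trifluoromethyl group on the azole, compound Q on the pyrimidine, and the azole flanks are sulfur and carbon in compound P but a pair of nitrogens in compound Q. The molecules differ in more than the groups beside the axis. Compound P has, on the thiazole carbon between S4 and N8, an amine nitrogen leading to a pyridine ring, and that pyridine holds an oxygen bridge to a benzene ring with a tert-butyl group. Compound Q has a benzene ring fused to its imidazole, with a pair of fluorines on it.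

Compound P first. Of the four atoms beside the axis of compound P, S4 is bare, C5 bears a trifluoromethyl group, C10 bears a hydrogen and C2 bears a fluorine. Which edges meet? At the transition state C5 of compound P faces C10 and S4 faces C2. How far do the rings travel? In the first minimum the twist of one ring against the other of compound P is about 55°, at the transition state 0°, in the second minimum about 55°. The torsion C5-C9-C3-C2 of compound P measures 180° at the transition state. Reading the labels, F11 is on the trifluoromethyl group and H10 is the hydrogen on C10. On the edge where C5 of compound P faces C10, the closest contact at the transition state is F11···H10 at 2.22 Å. F6 is the ring fluorine on C2. Where S4 of compound P passes C2, S4···F6 closes to 2.60 Å in the transition state. What about the angle at the axis? The angle C5-C9-C3 of compound P reads 133° at the saddle, against 131° in the first minimum and 131° in the second minimum. C5-C1 of compound P turns as well on the way, and at the transition state the torsion angle N8-C5-C1-F11 of compound P comes to -120°. Numbers mean gas-phase electronic energy, measured from the starting form. The turn costs a barrier of 3.9 kcal/mol for compound P. One starting conformer of each molecule was followed. The end minus the start of compound P comes to 0.0 kcal/mol, and the two count as level. The potential mimics ωB97M-V/def2-TZVPD.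

Now compound Q, where a cyclopropyl ring hangs on the azole. Around C14-C20 of compound Q, C21 bears a trifluoromethyl group, C16 bears a hydrogen, N18 bears a branched alkyl carbon and N17 is bare. Going through the plane brings C21 of compound Q past N17 and C16 past N18. What happens to the ring planes? The angle between the two ring planes of compound Q goes from about 60° in the first minimum to 10° at the saddle and to about 85° in the second minimum. At the transition state the torsion angle C21-C14-C20-N18 of compound Q comes to 168°. F19 belongs to the trifluoromethyl group. At the saddle point, where C21 of compound Q meets N17, F19···N17 is down to 2.68 Å. H16 is the hydrogen on C16, and H13 is a hydrogen of the cyclopropyl ring. Where C16 of compound Q passes N18, the nearest approach is H16···H13 at 2.30 Å. And the framework at the axis? The angle C16-C14-C20 of compound Q moves from 120° through 122° at the saddle to 120°. C14-C20 of compound Q goes from 1.47 Å in the first minimum to 1.48 Å in the transition state and to 1.48 Å in the second minimum. C21-C15 of compound Q turns as well on the way. The path then takes a climb of 9.3 kcal/mol to the saddle point for compound Q. Each molecule has one computed saddle point here, and more may exist. End minus start of compound Q comes to 0.5 kcal/mol, and the two count as level. From compound P to compound Q the barrier goes up by 5.4 kcal/mol.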